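Two new bonds have to be made in `C/[CH:2]=[S+:7]/[O-:6].N#CC[C:3]1=[CH:8]CCCC1>>C[C@H:2]1[S:7][O:6][C@@:3]2(CC#N)CCCC[C@@H:8]12`: C2-C8 and O6-C3. C2-S7 drops to a single bond, and C8-C3 drops to a single bond. As drawn, from left to right, this step is a 1,3-dipolar cycloaddition of a sulfine (a thiocarbonyl oxide) to an alkene. The ring that holds the reacting double bond sits under the dipole's middle atom, and the group on that ring's reacting carbon points away from that atom.

Now the drawn structures, atom by atom. In the sulfine, C2 carries a methyl group and one hydrogen and is joined to S7, and S7 is joined to O6. S7 is the dipole's middle atom; it bears the formal plus charge, and O6 bears the formal minus charge. In the alkene, C3 and C8 are the two carbons of the double bond, and both stand in the same carbon ring. That ring has six members. C3 carries a side chain made of one methylene and a cyano group, and C8 carries one hydrogen. The drawn product has C2 bonded to C8 and O6 bonded to C3, with S7 still between C2 and O6. So C2, S7, O6, C3 and C8 now make a new ring. That new ring has five members and shares one edge with the six-membered carbon ring. C3 ends up with no hydrogen on it, and the product as drawn has three stereocentres, at C2, C3 and C8. The side chain's cyano group and the methyl group on C2 stay as drawn on both sides.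

What follows is electronic energy at B3LYP-D3(BJ)/def2-SVP in the gas phase wherever nothing else is named, with each barrier counted from the complex of the two partners. The bond orders are of Wiberg's kind, in the IAO basis and the charges are IAO charges. Take C2-C8 and O6-C3 on the climb: at 24% of the stretch of the path in which the bonds change the electronic energy at B3LYP-D3(BJ)/def2-SVP in the gas phase is 10.6 kcal/mol above the complex of the two partners, with C2-C8 at 2.45 Å (bond order 0.17), O6-C3 at 2.44 Å (0.11).

Where does the transition state lie? The transition state lies at 42% of the stretch of the path in which the bonds change. How far have the two forming bonds come there? The two forming bonds have made 32% of their change in bond order at the transition state, on average: by that measure (under 40% early, over 60% late) it is early; where it lies on the way, in per cent of the stretch, is another measure. How high is that pass? The calculation gives a barrier of 12.9 kcal/mol in electronic energy above the complex of the two partners at B3LYP-D3(BJ)/def2-SVP in the gas phase. Beside that stands a barrier of 20.1 kcal/mol in electronic energy above the complex of the two partners at ωB97M-V/def2-TZVP//B3LYP-D3(BJ)/def2-SVP in the gas phase. The path runs in one stage.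

Beyond the transition state the bonds to read are again C2-C8 and O6-C3: at 97% of the stretch of the path in which the bonds change the electronic energy at B3LYP-D3(BJ)/def2-SVP in the gas phase is 24.9 kcal/mol below the complex of the two partners, with C2-C8 at 1.61 Å (bond order 0.96), O6-C3 at 1.64 Å (0.83). At 97% of that stretch the path is not yet at its end: the energy there lies 12.8 kcal/mol above the minimum at the product end of the path. The step has a reaction energy in electronic energy between the minima at the two ends of the path at B3LYP-D3(BJ)/def2-SVP in the gas phase that comes to -37.7 kcal/mol. The def2-SVP basis is too small for the bonds of oxidised sulfur. With the geometries unchanged, a better level, ωB97M-V/def2-TZVP, gives this step a reaction energy of -33.0 kcal/mol.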